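Bonds to make and break, from the drawing `C[Si](C)(C)O[C@H:4]([O:1][CH:8]=[CH2:7])[CH:3]=[CH2:2]>>C[Si](C)(C)O/[CH:4]=[CH:3]/[CH2:2][CH2:7][CH:8]=[O:1]`: C7-C2 forms, O1-C4 breaks. As drawn, from left to right, this step is a Claisen-type [3,3]-sigmatropic rearrangement of an allyl vinyl or allyl aryl ether, sulfide or amine. The reactant holds an open chain of six reacting atoms, C2, C3, C4, O1, C8, C7, with a methylene end at each terminus, C2 and C7. C4 is a stereocentre: it bears one hydrogen, the trimethylsilyloxy group, O1 and the vinyl group made of C3 and C2. O1 bears the second vinyl group, made of C8 and C7. At the saddle point the reacting atoms form a ring of six atoms, a chair. Around the chain, C8-O1 rises to a double bond, C4-C3 rises to a double bond, C7-C8 drops to a single bond and C3-C2 drops to a single bond. The product has a new aldehyde group at C8, which bears one hydrogen and O1, and a new link between two methylene groups, C2 and C7. C4 now bears the trimethylsilyloxy group and one hydrogen on its double bond to C3, drawn trans, with that oxygen and C2 on opposite sides. Measured from the reactant at its lowest located minimum, the two barriers share one level, B3LYP-D3(BJ)/def2-SVP in the gas phase, which also gave geometries and harmonic frequencies; in this class one molecule passes through the saddle point. No vibration is ever at rest; what all of them keep at absolute zero is the zero-point energy, and its change enters the barrier. In electronic energy the barrier is 21.2 kcal/mol, with zero-point energy 19.9 kcal/mol: this step's correction comes to -1.3 kcal/mol. 2,211 of this class's steps give a median correction of -1.4 kcal/mol; their middle four fifths span -1.8 kcal/mol to -0.9 kcal/mol; the step told here lies inside that range. With 1.4 kcal/mol taken off, the electronic barrier met the barrier with zero-point energy within 0.5 kcal/mol in at least four of five counted steps; the same serves for a further step of the class. Checked on this step itself: 19.8 kcal/mol from the rule, 19.9 kcal/mol from the calculation, a distance of 0.1 kcal/mol, inside the margin.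

How often such an estimate holds was counted on some computed cases of the class; for further cases it may hold less often.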